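Notes to self: one saddle point, several levels. Start with the drawing. The ring of `O=[N+]([O-])c1ccc([C:8]2=[CH:9][CH2:5][CH:2]=[CH:1][CH2:7]2)cc1` has six carbons, and C8 carries an aryl ring with a nitro group in the para position. That nitro group stands on none of the reacting atoms. C8 is double-bonded to C9 and singly bonded to C7, and C1 and C2 make up the second double bond of the ring. The two methylene carbons are C5 and C7, opposite each other in the ring. C7 is a direct neighbour of the substituted carbon C8, whereas C5 has C9 and C2 as its neighbours. Each methylene carbon gives up one hydrogen: H5 from C5, H7 from C7.

The step drawn here, read from left to right, is a loss of dihydrogen from a cyclohexa-1,4-diene to an arene. Two bonds break, C5-H5 and C7-H7, and one forms, H5-H7. The six ring carbons end up as a benzene ring in `O=[N+]([O-])c1ccc(-c2ccccc2)cc1`, and `[H][H]` leaves.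

The saddle point and the minima on both sides were optimised at B3LYP-D3(BJ)/def2-SVP, and the other four levels are single points on those geometries. How high is this saddle point at each of the five levels? How far apart do the levels put it? What sign does the reaction energy take at each one?

What follows is electronic energy at B3LYP-D3(BJ)/def2-SVP in the gas phase wherever nothing else is named, with each barrier counted from the reactant at its lowest located minimum. Take the basis set alone. Set against B3LYP-D3(BJ)/def2-SVP, B3LYP-D3(BJ)/def2-TZVP//B3LYP-D3(BJ)/def2-SVP moves the barrier, counted from the reactant at its lowest located minimum, by 0.2 kcal/mol, which counts as about the same, both in electronic energy in the gas phase. Now another functional on the same basis set. Set against B3LYP-D3(BJ)/def2-SVP, PBE0-D3(BJ)/def2-SVP//B3LYP-D3(BJ)/def2-SVP moves the barrier, counted from the reactant at its lowest located minimum, by 0.1 kcal/mol, which counts as about the same, both in electronic energy in the gas phase. Two levels remain, each with another functional and another basis set. Set against B3LYP-D3(BJ)/def2-SVP, M06-2X/6-31G(d)//B3LYP-D3(BJ)/def2-SVP raises the barrier, counted from the reactant at its lowest located minimum, by 5.4 kcal/mol, both in electronic energy in the gas phase. Set against B3LYP-D3(BJ)/def2-SVP, ωB97X-D/def2-TZVP//B3LYP-D3(BJ)/def2-SVP raises the barrier, counted from the reactant at its lowest located minimum, by 5.0 kcal/mol, both in electronic energy in the gas phase.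

Now the barriers themselves, in that same order. For the step as optimised, the calculation has a barrier of 46.2 kcal/mol in electronic energy above the reactant at its lowest located minimum at B3LYP-D3(BJ)/def2-SVP in the gas phase. Next comes a barrier of 46.4 kcal/mol in electronic energy above the reactant at its lowest located minimum at B3LYP-D3(BJ)/def2-TZVP//B3LYP-D3(BJ)/def2-SVP in the gas phase. Behind it stands a barrier of 46.3 kcal/mol in electronic energy above the reactant at its lowest located minimum at PBE0-D3(BJ)/def2-SVP//B3LYP-D3(BJ)/def2-SVP in the gas phase. The remaining two are a barrier of 51.6 kcal/mol in electronic energy above the reactant at its lowest located minimum at M06-2X/6-31G(d)//B3LYP-D3(BJ)/def2-SVP in the gas phase and a barrier of 51.2 kcal/mol in electronic energy above the reactant at its lowest located minimum at ωB97X-D/def2-TZVP//B3LYP-D3(BJ)/def2-SVP in the gas phase.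

Then the two ends of the step, with `O=[N+]([O-])c1ccc(C2=CCC=CC2)cc1` on one side and `O=[N+]([O-])c1ccc(-c2ccccc2)cc1` plus `[H][H]` on the other. Read from left to right, the step has a -1.4 kcal/mol reaction energy in electronic energy between the separate, relaxed molecules of the two sides at B3LYP-D3(BJ)/def2-SVP in the gas phase. Next comes a -3.5 kcal/mol reaction energy in electronic energy between the separate, relaxed molecules of the two sides at B3LYP-D3(BJ)/def2-TZVP//B3LYP-D3(BJ)/def2-SVP in the gas phase. Behind it stands a 3.3 kcal/mol reaction energy in electronic energy between the separate, relaxed molecules of the two sides at PBE0-D3(BJ)/def2-SVP//B3LYP-D3(BJ)/def2-SVP in the gas phase. The remaining two are a 1.3 kcal/mol reaction energy in electronic energy between the separate, relaxed molecules of the two sides at M06-2X/6-31G(d)//B3LYP-D3(BJ)/def2-SVP in the gas phase and a 1.3 kcal/mol reaction energy in electronic energy between the separate, relaxed molecules of the two sides at ωB97X-D/def2-TZVP//B3LYP-D3(BJ)/def2-SVP in the gas phase.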